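`O=c1o[cH:4][cH:8][cH:9][cH:3]1.Brc1ccc([CH:6]=[CH2:7])cc1`

Two new bonds have to be made, C3-C7 and C4-C6, in the step `O=c1o[cH:4][cH:8][cH:9][cH:3]1.Brc1ccc([CH:6]=[CH2:7])cc1>>O=C1O[C@H:4]2[CH:8]=[CH:9][C@@H:3]1[CH2:7][C@@H:6]2c1ccc(Br)cc1`. As drawn, from left to right, this step is a Diels-Alder reaction of a 2-pyrone with an alkene.

What do the two structures bring to these bonds? `O=c1[cH:3][cH:9][cH:8][cH:4]o1` is a six-membered ring with one oxygen atom and a carbonyl group in it. C3, C9, C8 and C4 run in a row along this ring. C3 stands beside the carbonyl carbon, and C4 stands beside the ring oxygen. In `[CH2:7]=[CH:6]c1ccc(Br)cc1`, C6 carries the benzene ring with its bromine, and C7 is the methylene end.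

Which atom goes to which? The labels pair C3 with C7 and C4 with C6. The carbon beside the carbonyl group thus takes the methylene end, and the carbon beside the ring oxygen takes the carbon that bears the benzene ring.

What does the drawing look like once both bonds stand? In `O=C1O[C@H:4]2[CH:8]=[CH:9][C@@H:3]1[CH2:7][C@@H:6]2c1ccc(Br)cc1`, three bridges join C3 and C4: the ester group, C9-C8 and C7-C6. The drawn product has three stereocentres, at C3, C4 and C6. The drawing shows no bond that has to break. C7-C6 drops to a single bond, C9-C8 rises to a double bond, and C3-C9 and C8-C4 drop to single bonds. The bromine stays on its benzene ring.

For all the energies that come next, barriers are counted from the complex of the two partners; unless something else is named they are given in electronic energy, in the gas phase, at B3LYP-D3(BJ)/def2-SVP. For the bonds, charges are IAO charges and bond orders are Wiberg bond orders in the IAO basis.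

Take the pairs C3 with C7 and C4 with C6: in the calculation, at 1% of the stretch of the path in which the bonds change the electronic energy at B3LYP-D3(BJ)/def2-SVP in the gas phase is 10.9 kcal/mol above the complex of the two partners, with C3-C7 at 2.66 Å (bond order 0.06), C4-C6 at 2.71 Å (0.04).

How high is the summit of the path? The calculation puts it at a barrier of 24.6 kcal/mol in electronic energy above the complex of the two partners at B3LYP-D3(BJ)/def2-SVP in the gas phase. Beside it stands a barrier of 26.6 kcal/mol in electronic energy above the complex of the two partners at ωB97M-V/def2-TZVP//B3LYP-D3(BJ)/def2-SVP in the gas phase.

Where does the transition state lie? The transition state comes at 50% of the stretch of the path in which the bonds change, and judged by how far the bond changes have come, the transition state is central. For the whole change in bonding, along the path the bonds change in one stage.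

What do C3-C7 and C4-C6 look like at the close of the stretch in which they change? At 100% of the stretch of the path in which the bonds change the electronic energy at B3LYP-D3(BJ)/def2-SVP in the gas phase is 6.1 kcal/mol below the complex of the two partners, with C3-C7 at 1.63 Å (bond order 0.92), C4-C6 at 1.70 Å (0.88).

Even so, the point at 100% of that stretch is not the path's end: its energy stands 7.3 kcal/mol above the minimum at the product end of the path. The calculation gives a -13.4 kcal/mol reaction energy in electronic energy between the minima at the two ends of the path at B3LYP-D3(BJ)/def2-SVP in the gas phase. With the geometries unchanged, a better level, ωB97M-V/def2-TZVP, gives this step a reaction energy of -21.2 kcal/mol.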